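`C[C@@H:2]1[C:9](C(F)(F)F)=[CH:5][CH2:1][S:7]1(=O)=O`

S7 carries two oxygens and has two carbon neighbours. One of them, C2, bears a methyl group and a hydrogen; the other, C1, is a methylene end. C2 is bonded to C9, the atom that bears the group that varies, and a double bond joins C9 to C5, which bears one hydrogen. C5 closes the ring by its bond to C1. Every reactant of the series is a five-membered ring of this kind, with one sulfur and four carbons, as in `C[C@@H]1C(C(F)(F)F)=CCS1(=O)=O`.

What happens to these atoms? In the trifluoromethyl member the change is `C[C@@H:2]1[C:9](C(F)(F)F)=[CH:5][CH2:1][S:7]1(=O)=O>>C/[CH:2]=[C:9](\C(F)(F)F)[CH:5]=[CH2:1].O=[S:7]=O`, and the other three members undergo the same change at the same atoms. C2-S7 and C1-S7 break. C2-C9 rises to a double bond, C5-C1 rises to a double bond, and C9-C5 drops to a single bond. The ring opens to a diene, here `C=C/C(=C/C)C(F)(F)F`, and gives up `O=S=O`.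

Where do the members differ? At C9 alone. In `C[C@H:2]1[C:9](Br)=[CH:5][CH2:1][S:7]1(=O)=O`, `C[C@@H:2]1[C:9](F)=[CH:5][CH2:1][S:7]1(=O)=O` and `C[C@@H:2]1[C:9](Cl)=[CH:5][CH2:1][S:7]1(=O)=O` a single halogen atom stands there: the bromo, fluoro and chloro members. In the trifluoromethyl member a carbon stands there, and it bears three fluorines. In all four, the varied group sits on a ring carbon directly bonded to C2 and two bonds away from C1. Three questions are now open: how high the barrier is in each member, what else shifts from member to member, and how the two carbon-sulfur bonds stand at the transition state.

The barrier comes first. What follows is electronic energy at ωB97M-V/def2-TZVP on geometries from B3LYP-D3(BJ)/def2-SVP in the gas phase wherever nothing else is named, with each barrier counted from the reactant at its lowest located minimum. Set side by side, the barrier in electronic energy above the reactant at its lowest located minimum at ωB97M-V/def2-TZVP//B3LYP-D3(BJ)/def2-SVP in the gas phase for the trifluoromethyl member, 33.5 kcal/mol, and that for the bromo member, 32.9 kcal/mol, are about the same. In the remaining pair, the barrier in electronic energy above the reactant at its lowest located minimum at ωB97M-V/def2-TZVP//B3LYP-D3(BJ)/def2-SVP in the gas phase for the fluoro member, 31.9 kcal/mol, and that for the chloro member, 32.7 kcal/mol, are about the same. Across the four members, the calculation finds a range of 1.6 kcal/mol between the lowest and the highest value of the barrier in electronic energy above the reactant at its lowest located minimum at ωB97M-V/def2-TZVP//B3LYP-D3(BJ)/def2-SVP in the gas phase in the series.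

What about the energy of the whole change, from the ring to the two separate products? Across the four ring openings, in rising order of the reaction energy in electronic energy between the separate, relaxed molecules of the two sides at ωB97M-V/def2-TZVP//B3LYP-D3(BJ)/def2-SVP in the gas phase: the fluoro member, 13.9 kcal/mol; the chloro member, 15.4 kcal/mol, and the bromo member, 15.6 kcal/mol, about the same; the trifluoromethyl member, 19.5 kcal/mol.

That leaves the transition state, where two carbon-sulfur bonds are on their way to breaking. How long is each of them there? In rising order of the length of C2-S7 at the transition state: the fluoro member, 2.19 Å, and the bromo member, 2.20 Å, and the chloro member, 2.20 Å, about the same; the trifluoromethyl member, 2.32 Å. For the other bond, in rising order of the length of C1-S7 at the transition state: the trifluoromethyl member, 2.35 Å; the fluoro member, 2.40 Å, and the bromo member, 2.41 Å, and the chloro member, 2.41 Å, about the same. Within the trifluoromethyl member alone, C2-S7 at the transition state of the trifluoromethyl member, 2.32 Å, and C1-S7, 2.35 Å, are about the same.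

How far has each bond changed at that point? The bond orders are of Wiberg's kind, in the IAO basis, at B3LYP-D3(BJ)/def2-SVP. In rising order of the share of its change in bond order that C2-S7 has made at the transition state: the bromo member, 46%, and the chloro member, 46%, and the fluoro member, 46%, about the same; the trifluoromethyl member, 56%. For the other carbon-sulfur bond, C1-S7 has made 57% of its change in bond order at the transition state of the trifluoromethyl member. Among the three halogen members, C1-S7 has made 61% of its change in bond order at the transition state of the bromo member, C1-S7 has made 59% of its change in bond order at the transition state of the fluoro member, and C1-S7 has made 60% of its change in bond order at the transition state of the chloro member. Taking the two bonds of the trifluoromethyl member together in one view, at the transition state of the trifluoromethyl member, C1-S7 and C2-S7 are about equally far along.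

One question remains: where does the saddle point lie on the path from ring to products? In the calculation, the transition state is central in all four members.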